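Which groups sit on or next to the reacting atoms of `C[Si](C)(C)C/[C:3](=[N:6]\C)[N:4]=[N+:2]=[N-:8]>>C[Si](C)(C)C[c:3]1[n:6](C)[n:8][n:2][n:4]1`?

As drawn, from left to right, this step is an azide-tetrazole ring closure.

On the left, C3 carries a trimethylsilylmethyl group through its methylene carbon, the azide chain through N4, and a double bond to N6. N6 carries a methyl group. The azide chain runs from N4 through N2 to N8, with a formal plus charge on N2 and a formal minus charge on the end atom N8. This molecule is an open chain and holds no ring.

What stands on the right? It is a tetrazole: a five-membered ring of one carbon and four nitrogens, running C3, N6, N8, N2, N4 and back to C3. The methyl group is on the ring atom N6, the trimethylsilylmethyl group on the ring atom C3, and the drawing shows no formal charge.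

Which bonds are new, and which are gone? N6-N8 forms and closes the ring, joining the methyl-bearing nitrogen to the end atom of the azide chain. As drawn, no bond between two atoms is lost. C3-N4 gains double-bond character, and N6-C3 drops to a single bond.

One set of geometries, optimised at B3LYP-D3(BJ)/def2-SVP, serves both levels; each reaction energy is taken between the reactant and the product, each at its lowest located minimum; electronic energies in the gas phase are used throughout. The reaction energy of this step is -19.6 kcal/mol at M06-2X/def2-TZVP, -22.6 kcal/mol at ωB97M-V/def2-TZVP: the reaction energy shifts by -3.0 kcal/mol. Over 401 counted steps of this class, the same change of level shifts the reaction energy by -2.4 kcal/mol in the median, by -2.9 kcal/mol to -2.2 kcal/mol in eight of ten; this step, one of those counted, lies under that span. Given a further step of the class, the reaction energy at ωB97M-V/def2-TZVP is estimated as the one at M06-2X/def2-TZVP less 2.4 kcal/mol; 0.5 kcal/mol is the margin (how far that span reaches from its median); the margin is on the shift between the two levels alone, not on how accurate either level is. Worked on this step, -19.6 kcal/mol less 2.4 kcal/mol makes -22.0 kcal/mol, against -22.6 kcal/mol at ωB97M-V/def2-TZVP, a gap of 0.6 kcal/mol, outside the margin.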